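`CC/[N:1]=[C:9](\C)[CH-:4][N+:2]#[C:3]c1cccc([N+](=O)[O-])c1`

The one bond that has to be made is C3-N1, in the step `CC/[N:1]=[C:9](\C)[CH-:4][N+:2]#[C:3]c1cccc([N+](=O)[O-])c1>>CC[n:1]1[c:9](C)[cH:4][n:2][c:3]1-c1cccc([N+](=O)[O-])c1`. The step drawn here, read from left to right, is a ring closure of a C-imidoyl nitrile ylide to an imidazole. No bond has to be broken outright. Read the two structures side by side, the way you would check a scheme before trying it. On the left stands an open chain of five atoms, N1, C9, C4, N2 and C3, with a negative formal charge on C4 and a positive one on N2. N1 carries the ethyl group, C9 the methyl group and C3 the nitrophenyl group. On the right the same five atoms make a five-membered ring, and that ring carries no formal charge. To draw it, C4-C9 rises to a double bond, C9-N1 drops to a single bond and C3-N2 drops from a triple to a double bond.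

The saddle point and the minima on both sides were optimised at B3LYP-D3(BJ)/def2-SVP, and each of the other levels is a single point on those geometries. A chemist who reads a barrier in a paper has a plain question: how much hangs on the level chosen? Which way does each change of level push this barrier, and by how much? And where does the product lie at each level? Unless the sentence names something else, read every energy as electronic energy at B3LYP-D3(BJ)/def2-SVP in the gas phase and every barrier as measured from the reactant at its lowest located minimum.

Begin by changing the basis set alone. Set against B3LYP-D3(BJ)/def2-SVP, B3LYP-D3(BJ)/6-31G(d)//B3LYP-D3(BJ)/def2-SVP moves the barrier, counted from the reactant at its lowest located minimum, by 0.1 kcal/mol: the two values count as about the same; both barriers are in electronic energy in the gas phase. Now change the functional and return to the original basis set. Set against B3LYP-D3(BJ)/def2-SVP, PBE0-D3(BJ)/def2-SVP//B3LYP-D3(BJ)/def2-SVP moves the barrier, counted from the reactant at its lowest located minimum, by 0.3 kcal/mol: the two values count as about the same; both barriers are in electronic energy in the gas phase. The next level keeps that second functional and changes the basis set. Set against B3LYP-D3(BJ)/def2-SVP, PBE0-D3(BJ)/def2-TZVP//B3LYP-D3(BJ)/def2-SVP moves the barrier, counted from the reactant at its lowest located minimum, by 0.4 kcal/mol: the two values count as about the same; both barriers are in electronic energy in the gas phase. The last level brings in a third functional, again with the original basis set. Set against B3LYP-D3(BJ)/def2-SVP, ωB97X-D/def2-SVP//B3LYP-D3(BJ)/def2-SVP moves the barrier, counted from the reactant at its lowest located minimum, by 0.6 kcal/mol: the two values count as about the same; both barriers are in electronic energy in the gas phase.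

Now the barriers themselves, in the same order. The starting point is a barrier that comes to 2.0 kcal/mol in electronic energy above the reactant at its lowest located minimum at B3LYP-D3(BJ)/def2-SVP in the gas phase. The change of basis set gives a barrier that comes to 1.9 kcal/mol in electronic energy above the reactant at its lowest located minimum at B3LYP-D3(BJ)/6-31G(d)//B3LYP-D3(BJ)/def2-SVP in the gas phase. The second functional gives a barrier that comes to 1.7 kcal/mol in electronic energy above the reactant at its lowest located minimum at PBE0-D3(BJ)/def2-SVP//B3LYP-D3(BJ)/def2-SVP in the gas phase. With its other basis set, the calculation has a barrier that comes to 1.6 kcal/mol in electronic energy above the reactant at its lowest located minimum at PBE0-D3(BJ)/def2-TZVP//B3LYP-D3(BJ)/def2-SVP in the gas phase. The series closes with a barrier that comes to 2.6 kcal/mol in electronic energy above the reactant at its lowest located minimum at ωB97X-D/def2-SVP//B3LYP-D3(BJ)/def2-SVP in the gas phase.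

That leaves the far end of the path, the imidazole itself. The starting point here is a reaction energy that comes to -61.3 kcal/mol in electronic energy between the reactant and the product, each at its lowest located minimum at B3LYP-D3(BJ)/def2-SVP in the gas phase. The change of basis set gives a reaction energy that comes to -61.4 kcal/mol in electronic energy between the reactant and the product, each at its lowest located minimum at B3LYP-D3(BJ)/6-31G(d)//B3LYP-D3(BJ)/def2-SVP in the gas phase. The second functional gives a reaction energy that comes to -68.8 kcal/mol in electronic energy between the reactant and the product, each at its lowest located minimum at PBE0-D3(BJ)/def2-SVP//B3LYP-D3(BJ)/def2-SVP in the gas phase. With its other basis set, the calculation has a reaction energy that comes to -66.9 kcal/mol in electronic energy between the reactant and the product, each at its lowest located minimum at PBE0-D3(BJ)/def2-TZVP//B3LYP-D3(BJ)/def2-SVP in the gas phase. The series closes with a reaction energy that comes to -69.7 kcal/mol in electronic energy between the reactant and the product, each at its lowest located minimum at ωB97X-D/def2-SVP//B3LYP-D3(BJ)/def2-SVP in the gas phase.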